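`CC(C)(C)[C@@:9]1(C(F)(F)F)[CH2:1][C:8](=O)[O:3]1`

The bonds to be made and broken all lie among C1, C8, C9 and O3 in `CC(C)(C)[C@@:9]1(C(F)(F)F)[CH2:1][C:8](=O)[O:3]1>>CC(C)(C)[C:9](C(F)(F)F)=[O:3].O=[C:8]=[CH2:1]`. As drawn, from left to right, this step is a [2+2] cycloreversion of a beta-lactone to a ketene and a carbonyl compound.

The reactant is a single molecule built on a four-membered ring of three carbons and one oxygen. Read round that ring, C9 is bonded to C1, C1 to C8, C8 to O3, and O3 back to C9. C9 is the one stereocentre as drawn: beyond its two ring bonds it bears a tert-butyl group and a trifluoromethyl group, and it carries no hydrogen. C1 is a methylene carbon with two hydrogens, lying between C9 and C8. C8 is the carbonyl carbon of the cyclic ester and holds an unlabelled exocyclic oxygen by a double bond. O3 is the ring oxygen of that ester, with C8 on one side and C9 on the other.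

All four ring bonds change. C1-C9 breaks and O3-C8 breaks, and these two stand on opposite edges of the ring. The remaining two edges stay as links: C1-C8 rises to a double bond and C9-O3 rises to a double bond. No bond forms between atoms that were unbonded in the reactant. The tert-butyl and trifluoromethyl groups stay on C9, the hydrogens stay on C1, and the exocyclic oxygen stays on C8.

Two molecules result, and neither has a stereocentre. One is the ketone `CC(C)(C)[C:9](=[O:3])C(F)(F)F`, whose carbonyl carbon C9 now holds O3 as its carbonyl oxygen. The other is the ketene `[CH2:1]=[C:8]=O`, in which C8 now bears double bonds to both the methylene carbon C1 and the exocyclic oxygen.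

Counted from the reactant at its lowest located minimum; in this class one molecule passes through the saddle point; all at B3LYP-D3(BJ)/def2-SVP, geometries and harmonic frequencies too, as an ideal gas at 298.15 K and 1 atm. Added here are the changes in zero-point energy and thermal enthalpy and the entropy term, which is minus the temperature times the change in entropy. A correction of -3.3 kcal/mol leads from 54.7 kcal/mol in electronic energy to 51.4 kcal/mol in free energy. One molecule keeps its translation and nearly all its rotation: the entropy term alone comes to -0.6 kcal/mol. 166 reactions counted for the class: a median correction of -3.4 kcal/mol, four in five between -4.2 kcal/mol and -2.7 kcal/mol; here it lies inside that range. Taking 3.4 kcal/mol off the electronic barrier of each of these reactions gave the one in free energy to within 0.8 kcal/mol in at least four cases in five: the margin to keep. For this reaction the median correction gives 51.3 kcal/mol, the computed barrier 51.4 kcal/mol: a gap of 0.1 kcal/mol, inside the margin.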